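Look at the step on the board today: `N#Cc1ccc([N:8]=[N+:1]=[N-:2])cc1.N#C/[CH:7]=[CH:9]\C#N>>N#Cc1ccc([N:8]2[N:1]=[N:2][C@H:9](C#N)[C@@H:7]2C#N)cc1`. The forecaster thought of the two cyano groups on the alkene before anything else. Those groups should make the alkene strongly electron-poor, and they should lower its acceptor orbital.

As drawn, from left to right, this step is a 1,3-dipolar cycloaddition of an azide to an alkene.

Partner A is `N#Cc1ccc([N:8]=[N+:1]=[N-:2])cc1`, which bears N1, N2 and N8, and partner B is `N#C/[CH:7]=[CH:9]\C#N`, which bears C7 and C9.

Read the labels with me. N8 carries the aryl ring, N1 is the middle nitrogen and N2 is the terminal one. C7 and C9 are the alkene carbons, and each bears a cyano group. Two new bonds form, N8-C7 and N2-C9, and the product holds a ring of five atoms: N8, N1, N2, C9 and C7.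

What can you say from the drawing alone? The forecaster reasoned that the main interaction would be the filled orbital of the azide giving electrons into the alkene. It mistakenly reasoned that this filled orbital would have its largest coefficient on N2, though in an azide the end with the larger coefficient is the substituted nitrogen, here N8. On the forecaster's premise, N2-C9 should be the shorter of the two forming bonds at the transition state. The para-cyano group on the aryl ring was thought to pull electron density from N8, and that, on the same premise, should make the N8 end still more reluctant. The alkene is symmetric, so the forecaster concluded that any difference between the two bonds would have to come from the azide. How high should the barrier be? The forecaster argued that the azide would have to lose its linear geometry and that the substituents on the alkene carbons would have to bend. It also reasoned that a weakened donor meeting an alkene in need of a good one would keep the barrier up. The forecaster judged the reaction strongly exothermic and concluded that the transition state would be central.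

Now turn to the saddle point itself. The calculation locates it with a single imaginary frequency of 388i cm-1. Along the path the bonds change in one stage.

How long are the new bonds there? Start at the aryl end, where the optimised structure has N8-C7 measuring 2.06 Å at the transition state. The forecast of 2.32 Å for N8-C7 is 0.26 Å longer than the calculated value. Move to the terminal nitrogen, and the same structure has N2-C9 measuring 2.03 Å. For this second bond, the forecast of 2.15 Å for N2-C9 is 0.12 Å longer than the calculated value and counts as a hit. Set the two side by side: N8-C7 at the transition state, 2.06 Å, and N2-C9, 2.03 Å, are about the same. For scale, the path ends with N8-C7 measuring 1.47 Å at the product end of the path and N2-C9 measuring 1.50 Å. And what do the atoms do as they cross the saddle? Of the stretching of the two forming bonds in the imaginary mode, N8-C7 makes up 42%, and of the stretching of the two forming bonds in the imaginary mode, N2-C9 makes up 58%.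

Bonds next, with one convention to fix: by bond order is meant the Wiberg bond order in the IAO basis, by charge the IAO charge, at B3LYP-D3(BJ)/def2-SVP. How far have the new bonds come? You find N8-C7 with a bond order of 0.39 at the transition state and N2-C9 with a bond order of 0.44. N8-C7 stands at 41% of its change in bond order, and N2-C9 stands at 45% of its change in bond order. The two forming bonds have made 43% of their change in bond order on average. The blind forecast that the transition state would be central holds: the saddle point is central.

Inside the two partners, the structure shows N8-N1 with a bond order of 1.37 at the transition state, N1-N2 with a bond order of 2.08 and C7-C9 with a bond order of 1.34.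

Does charge move between the partners? Partner A has given up 0.05 e of charge at the transition state, and partner B has taken up 0.05 e of charge at the transition state. What about their frontier orbitals? The gap from the HOMO of partner A to the LUMO of partner B at B3LYP-D3(BJ)/def2-SVP, 3.7 eV, is smaller than the gap from the HOMO of partner B to the LUMO of partner A at B3LYP-D3(BJ)/def2-SVP, 6.4 eV.

What does it cost to reach this point? Fix the terms for every energy from here on: the setting, unless another is named: electronic energy, ωB97M-V/def2-TZVP//B3LYP-D3(BJ)/def2-SVP, the gas phase, with a barrier measured from the separated molecules. Now pull the saddle point apart into its two partners. The 24.6 kcal/mol of electronic energy to distort partner A, the 11.3 kcal/mol of electronic energy to distort partner B and the electronic interaction energy of -20.8 kcal/mol between them add up to the barrier of 15.1 kcal/mol in electronic energy above the separated molecules at B3LYP-D3(BJ)/def2-SVP in the gas phase. Compare the two partners: the electronic distortion energy of partner B at B3LYP-D3(BJ)/def2-SVP in the gas phase, 11.3 kcal/mol, is smaller than that of partner A, 24.6 kcal/mol.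

And the step as a whole? The calculation arrives at a reaction energy that comes to -19.4 kcal/mol in electronic energy between the separate, relaxed molecules of the two sides at ωB97M-V/def2-TZVP//B3LYP-D3(BJ)/def2-SVP in the gas phase.

Does the surrounding medium matter for the climb? Going from the gas phase to the SMD (solvation model based on density) continuum model of acetonitrile at B3LYP-D3(BJ)/def2-SVP, in electronic energy, lowers the barrier, counted from the separated molecules, by 1.1 kcal/mol. Then the other medium: going from the gas phase to the SMD (solvation model based on density) continuum model of toluene at B3LYP-D3(BJ)/def2-SVP, in electronic energy, moves the barrier, counted from the separated molecules, by 0.2 kcal/mol: the two values count as about the same.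

Last comes the height of the barrier across the methods. One set of structures, the saddle point and the minima on both sides as optimised at B3LYP-D3(BJ)/def2-SVP, gives a barrier in electronic energy above the separated molecules in the gas phase of 15.1 kcal/mol at B3LYP-D3(BJ)/def2-SVP, 22.5 kcal/mol at M06-2X/def2-TZVP, 18.4 kcal/mol at ωB97X-D/def2-SVP, 22.5 kcal/mol at ωB97X-D/def2-TZVP and 19.8 kcal/mol at ωB97M-V/def2-TZVP. The blind forecast of 19.5 kcal/mol for the barrier in electronic energy above the separated molecules at ωB97M-V/def2-TZVP//B3LYP-D3(BJ)/def2-SVP in the gas phase lies 0.3 kcal/mol under the calculated value and counts as a hit.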